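`C[N+:1](C)([C@@H:2](C1CCC1)[CH:7]=[CH2:8])[O-:6]`

The bond to be made is C8-O6 and the bond to be broken is C2-N1, in the step `C[N+:1](C)([C@@H:2](C1CCC1)[CH:7]=[CH2:8])[O-:6]>>C[N:1](C)[O:6][CH2:8]/[CH:7]=[CH:2]/C1CCC1`.

As drawn, from left to right, this step is a [2,3]-Meisenheimer rearrangement of an allylic amine oxide.

What is the starting molecule? `[CH2:8]=[CH:7][C@H:2](C1CCC1)[N+:1](C)(C)[O-:6]` is an amine oxide in which N1 bears two methyl groups, C2 and O6, with a formal positive charge on N1 and a formal negative charge on O6.

What sits at C2? C2 is a stereocentre bearing one hydrogen, a cyclobutyl ring of four carbons, and the vinyl group, whose inner carbon is C7 and whose terminal methylene end is C8.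

What happens along the carbon chain? C8-C7 drops to a single bond, and C7-C2 rises to a double bond.

What is new in the product? In `C[N:1](C)[O:6][CH2:8]/[CH:7]=[CH:2]/C1CCC1`, O6 bridges N1 and C8, the formal charges are gone, and C2 bears the cyclobutyl ring at one end of a trans double bond, with no stereocentre left.

On geometries from B3LYP-D3(BJ)/def2-SVP throughout: electronic energies in the gas phase, with barriers from the reactant at its lowest located minimum.

The barrier of this step: 10.3 kcal/mol at B3LYP/def2-SVP; 10.6 kcal/mol at B3LYP-D3(BJ)/def2-SVP; the move, +0.3 kcal/mol.

The median move among 91 steps of its class computed alike is -0.5 kcal/mol; eight of ten are found in the span from -1.2 kcal/mol to +0.2 kcal/mol: this step lies over the upper end of that span.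

In the median the class hardly moves, by -0.5 kcal/mol: what matters is the allowance; the class's median added to the barrier at B3LYP/def2-SVP estimates the barrier at B3LYP-D3(BJ)/def2-SVP for a next step computed alike, 0.7 kcal/mol being the allowance: in eight of ten cases or more a counted step stayed within the allowance.

The bare distance between this step's two barriers is 0.3 kcal/mol; the median puts the sum at 9.8 kcal/mol, a distance of 0.8 kcal/mol: outside the allowance; here the barrier at B3LYP/def2-SVP taken as it is lies nearer than the sum.

This step belongs to the 91 steps counted. B3LYP-D3(BJ)/def2-SVP puts this step's barrier too low: on the same geometries ωB97M-V/def2-TZVP gives 21.3 kcal/mol.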